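`FC(F)[C:3]1=[CH:4][C:1](=[O:8])[C:5](=[O:9])[O:7]1>>FC(F)[C:3]([CH:4]=[C:1]=[O:8])=[O:7].[C-:5]#[O+:9]`

`Clc1cccc([C:3]2=[CH:4][C:1](=[O:8])[C:5](=[O:9])[O:7]2)c1>>Clc1cccc([C:3]([CH:4]=[C:1]=[O:8])=[O:7])c1.[C-:5]#[O+:9]`

Each of the two reactions drawn here, read from left to right, is a loss of carbon monoxide from a furan-2,3-dione to an alpha-oxoketene.

The difluoromethyl member and the 3-chlorophenyl member differ at one position, the group on C3, and the rest of the two reactants is identical. Each reactant is a five-membered ring of four carbon atoms and one oxygen atom, with two carbonyl groups on neighbouring ring carbons. In the labelled drawing, O7 is bonded to C3 and to C5, C3 is double-bonded to C4, C4 is bonded to C1, and C1 is bonded to C5; O8 is the carbonyl oxygen on C1, and O9 is the carbonyl oxygen on C5. Two bonds break in both reactions, O7-C5 and C5-C1, and no new bond forms between atoms that were apart. O7-C3 rises to a double bond, C4-C3 drops to a single bond, C1-C4 rises to a double bond, and C5-O9 rises to a triple bond. The changed group stays on C3, an atom that breaks no bond and stands next to O7, which breaks its bond to C5. C5 leaves with O9 as carbon monoxide. The other product is an open chain: a ketone at C3 bearing the changed group, joined to the ketene unit of C4, C1 and O8.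

The geometries come from B3LYP-D3(BJ)/def2-SVP for both levels; the zero of both barriers is the reactant at its lowest located minimum; the kind of energy and the medium stay the same throughout: electronic energy, in the gas phase; which barrier is the lower is said only for gaps over 1.0 kcal/mol.

At B3LYP-D3(BJ)/def2-SVP the calculation gives 23.9 kcal/mol for the difluoromethyl member and 28.0 kcal/mol for the 3-chlorophenyl member: the difluoromethyl member has the lower one, by 4.1 kcal/mol.

At B3LYP-D3(BJ)/def2-TZVP the barrier is 20.4 kcal/mol for the difluoromethyl member and 24.9 kcal/mol for the 3-chlorophenyl member: the difluoromethyl member has the lower one, by 4.5 kcal/mol.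

The barriers move by -3.5 kcal/mol for the difluoromethyl member and by -3.1 kcal/mol for the 3-chlorophenyl member between B3LYP-D3(BJ)/def2-SVP and B3LYP-D3(BJ)/def2-TZVP; with its sign, as the 3-chlorophenyl member's barrier less the difluoromethyl member's, the gap reads +4.1 kcal/mol and then +4.5 kcal/mol: a move of 0.4 kcal/mol.

Over 345 counted pairs, made of 238 reactions of this class, a barrier's move has a median size of 3.4 kcal/mol, a gap's move one of 0.2 kcal/mol, and eight of ten gaps move by no more than 0.7 kcal/mol; counted over the 196 pairs whose gap is called at B3LYP-D3(BJ)/def2-SVP: the same order at B3LYP-D3(BJ)/def2-TZVP in 179, the other order in none, too close to call in 17; this pair is among those counted.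

If a further pair of this class is in question, carry the gap over from B3LYP-D3(BJ)/def2-SVP to B3LYP-D3(BJ)/def2-TZVP unchanged and allow 0.7 kcal/mol, which covers eight cases of ten; a barrier by itself moves by 3.4 kcal/mol in the median, at least twice as far as a gap (0.2 kcal/mol); these numbers are on the change of level alone, not on how true either level is.

With 0.4 kcal/mol, the move of this pair's gap lies within the 0.7 kcal/mol that eight of ten keep; and the order stands: the lower barrier is the difluoromethyl member's at B3LYP-D3(BJ)/def2-SVP and at B3LYP-D3(BJ)/def2-TZVP.

How often such an estimate holds was counted on some computed cases of the class; for further cases it may hold less often.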